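Start from the structures, `C1COC([C:6]#[N+:8][S-:9])O1.CC(C)(C)[C:4]#[CH:5]>>CC(C)(C)[c:4]1[c:6](C2OCCO2)[n:8][s:9][cH:5]1`: C6 of the nitrile sulfide carries a dioxolane ring, attached through the ring carbon between its two oxygens, and C4 of the alkyne carries a tert-butyl group. C5, the other alkyne carbon, carries one hydrogen. The step drawn here, read from left to right, is a 1,3-dipolar cycloaddition of a nitrile sulfide to an alkyne.

The nitrile sulfide, `[S-:9][N+:8]#[C:6]C1OCCO1`, holds a three-atom chain: C6 is triply bonded to N8, and N8 is singly bonded to S9. N8 has a formal plus charge and S9 a formal minus charge. The dioxolane ring has five members: two oxygens, two methylene carbons and the carbon that bears the chain. That ring stands unchanged on both sides of the reaction.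

The alkyne, `[CH:5]#[C:4]C(C)(C)C`, is a terminal one: C4 is triply bonded to C5, and C5 is the terminal carbon. Its tert-butyl group is a central carbon with three methyl groups, joined to C4.

Two bonds form. C6-C4 is a new bond between the carbon end of the chain and the alkyne carbon that bears the tert-butyl group. S9-C5 is a new bond between the sulfur end of the chain and the terminal alkyne carbon. C6-N8 and C4-C5 both remain bonds between the same atoms, but as drawn neither is triple in the product.

The product, `CC(C)(C)[c:4]1[cH:5][s:9][n:8][c:6]1C1OCCO1`, has one new five-membered ring, made of three carbons, one nitrogen and one sulfur. In it, C4 bears the tert-butyl group, C6 the dioxolane ring and C5 its hydrogen, and the formal charges on N8 and S9 are gone.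

Counted from the separated molecules; in this class two molecules meet at the saddle point; all at B3LYP-D3(BJ)/def2-SVP, geometries and harmonic frequencies too, as ideal gases at 298.15 K and 1 atm each. The Gibbs free energy of activation is the electronic barrier plus the changes in zero-point energy and thermal enthalpy, plus the entropy term, which is minus the temperature times the change in entropy. This reaction's barrier: 8.3 kcal/mol in electronic energy, 21.9 kcal/mol in free energy; the correction is +13.6 kcal/mol. The entropy term alone comes to +13.1 kcal/mol: at the saddle point two molecules move as one unit, and free motion has turned into vibration. Over 337 counted reactions of the class: a median of +12.0 kcal/mol, +10.6 kcal/mol to +13.8 kcal/mol for four in five; here it lies inside that range. What to try on a further reaction of the class: add 12.0 kcal/mol, allow a margin of 1.8 kcal/mol; at least four cases in five stayed inside that. For this reaction the sum is 20.3 kcal/mol, the computed barrier 21.9 kcal/mol: a gap of 1.6 kcal/mol, inside the margin.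

How often such an estimate holds was counted on some computed cases of the class; for further cases it may hold less often.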